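`C[N:9](C)[C:8]CC(F)(F)F.CC[SiH3:6]`

C8 of `C[N:9](C)[C:8]CC(F)(F)F` is a carbene carbon with two substituents drawn on it: a dimethylamino group, attached through N9, and a methylene group that carries a trifluoromethyl group. Si6 of `CC[SiH3:6]` bears an ethyl group and three hydrogens, one of them named H6. The product side is the single molecule `CC[SiH2:6][C@@H:8](CC(F)(F)F)[N:9](C)C`, which holds every atom of both reactants. The step drawn here, read from left to right, is an insertion of a singlet carbene into the Si-H bond of a hydrosilane. Two bonds are new on the product side, C8-Si6 and C8-H6, and both end at the carbene carbon. One bond is gone, Si6-H6. H6 is bonded to silicon on the reactant side and to carbon on the product side, where it is the only hydrogen on C8. C8 has two bonds as drawn in the reactant and four in the product. Si6 has four bonds on each side of the arrow, with C8 replacing H6 as a partner, and it bears two hydrogens in the product. The ethyl group on Si6 and the dimethylamino group on C8 belong to separate molecules on the reactant side and are linked through C8-Si6 on the product side. The four groups at C8 in the product are all different, and the drawing gives one configuration at this stereocentre. No formal charge is drawn on either side. A reaction energy here is the product side's energy less the reactant side's, taken between the separate, relaxed molecules of the two sides; a single level serves throughout, B3LYP-D3(BJ)/def2-SVP in the gas phase, for geometries and harmonic frequencies too; throughout this class two molecules become one; free energies are for ideal gases at 298.15 K, each species at 1 atm; the entropy term of a correction is minus that temperature times the change of entropy, so a loss of entropy gives it a plus sign. A correction of +17.4 kcal/mol leads from this step's reaction energy of -58.0 kcal/mol in electronic energy to -40.6 kcal/mol in free energy. By itself the entropy term is +13.5 kcal/mol: of two molecules' translation and rotation only one molecule's is left in the product; zero-point energy and thermal enthalpy make up the other +3.9 kcal/mol of the correction. Taking every class together, over 30,148 computed steps in which two molecules become one, none larger than 28 non-hydrogen atoms, +18.1 kcal/mol is the median correction, and from +16.0 kcal/mol to +19.8 kcal/mol lie four in five; without a class to go by, the rule by the count of molecules gives the estimate: the electronic reaction energy plus 18.1 kcal/mol, with a margin of 2.1 kcal/mol. That margin comes from the classes counted, most of them cycloadditions, and does not hold for every class: many steps that join two molecules add only about 15 kcal/mol. +16.6 kcal/mol is the median correction of 41 counted steps of this one class; four in five of them lie from +15.4 kcal/mol to +18.3 kcal/mol; this step's own correction lies inside that range. For a further step of the class: add 16.6 kcal/mol to its electronic reaction energy to obtain the one in free energy; margin 1.7 kcal/mol, and at least four in five of the counted corrections lie that near the median; a margin here is on the correction alone, not on the reaction energy's own accuracy. Worked on this step, the rule by the count of molecules gives -39.9 kcal/mol; the calculation has -40.6 kcal/mol; the two lie 0.7 kcal/mol apart, inside the count's margin of 2.1 kcal/mol. Worked with the class's median, -58.0 kcal/mol plus 16.6 kcal/mol comes to -41.4 kcal/mol, which lies 0.8 kcal/mol from the computed -40.6 kcal/mol, inside the class's margin of 1.7 kcal/mol; of the two the rule by the count of molecules lands nearer.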